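In `CC[N+:3](=[CH2:6])[O-:8].C[N:2]=[CH2:1]>>CC[N:3]1[CH2:6][CH2:1][N:2](C)[O:8]1`, C6-C1 forms, O8-N2 forms, C6-N3 drops to a single bond and C1-N2 drops to a single bond. The step drawn here, read from left to right, is a 1,3-dipolar cycloaddition of a nitrone to an imine. This way round is one of two ways in which these two partners could add; calculation alone does not settle which way such partners take in an experiment. The nitrone `[CH2:6]=[N+:3]([O-:8])CC` has its methylene end, C6, double-bonded to N3, which also bears the ethyl group and the oxygen O8; the formal charges are positive on N3 and negative on O8. The imine `[CH2:1]=[N:2]C` has its methylene end, C1, double-bonded to N2, which bears a methyl group. C6 and C1 each carry two hydrogens and no other substituent. C6 and O8 are the ends of the nitrone that take up new bonds, and C1 and N2 are those of the imine. The product `CC[N:3]1[CH2:6][CH2:1][N:2](C)[O:8]1` is a five-membered ring with no formal charge, in which O8 is bonded to both nitrogens. A barrier is counted from the separated molecules; no structure was relaxed in a solvent model: each such model acts on the gas-phase geometries as they are; one level serves throughout, B3LYP-D3(BJ)/def2-SVP, and the energies are electronic. The barrier of this step is 14.9 kcal/mol in the gas phase, 16.2 kcal/mol in a conductor-like polarizable continuum model of acetonitrile, a shift of +1.3 kcal/mol with the change of medium. Looking at all 63 counted steps of this class, a median shift of +3.7 kcal/mol is found, and a span of +2.4 kcal/mol to +4.8 kcal/mol for eight of ten; this step is not one of the counted; it lies below that span; most steps with a note of their own were left out of such counts, and so was this one. With a further step of the class in view, the class's rule gives that step's barrier in the conductor-like model of acetonitrile as the one in the gas phase plus 3.7 kcal/mol; the margin that goes with the estimate is 1.3 kcal/mol, the farthest that the span runs from its median; the margin takes up the spread of the shift: how near a continuum model comes to a real solvent is another matter. Worked through for this step, 14.9 kcal/mol plus 3.7 kcal/mol equals 18.6 kcal/mol; the barrier computed in the conductor-like model of acetonitrile is 16.2 kcal/mol, and that leaves 2.4 kcal/mol, outside the margin; with nothing added the gap would be 1.3 kcal/mol: on this step the rule does worse than leaving the barrier as it is.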